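Let us write out the bonds that have to be made and broken in `CC[C:6](C)=[N+:9]=[N-:8].C[C:3]#[C:5]C=O>>CC[C@:6]1(C)[N:9]=[N:8][C:3](C)=[C:5]1C=O`. Two bonds form, C6-C5 and N8-C3. No bond breaks outright. C6-N9 drops to a single bond, and C5-C3 goes from a triple bond to a double bond. As drawn, from left to right, this step is a 1,3-dipolar cycloaddition of a diazo compound to an alkyne.

Now we look at what sits where. C6 carries a methyl group and an ethyl group, C3 carries a methyl group, and C5 carries the aldehyde group. On the left N9 has a formal positive charge and N8 a formal negative charge; on the right both charges are gone. C6, N9, N8, C3 and C5 make up a five-membered ring in the product. At the saddle point the reacting atoms form a ring of five atoms. We locate that saddle point and the minima on both sides at B3LYP-D3(BJ)/def2-SVP, and each other level on our list is a single point on those geometries. How high is the barrier at each of these levels? How far apart do they put it, and what becomes of the reaction energy?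

The level is B3LYP-D3(BJ)/def2-SVP in the gas phase and the energies are given in electronic energy, unless something else is named; a barrier is counted from the separated molecules. With that settled, the calculation gives a 2.8 kcal/mol barrier in electronic energy above the separated molecules at B3LYP-D3(BJ)/def2-SVP in the gas phase. We keep those geometries and move on to the single points. The next entry on our list carries a 10.7 kcal/mol barrier in electronic energy above the separated molecules at B3LYP/6-31G(d)//B3LYP-D3(BJ)/def2-SVP in the gas phase. The entry after it keeps that basis set. There we find a 1.8 kcal/mol barrier in electronic energy above the separated molecules at B3LYP-D3(BJ)/6-31G(d)//B3LYP-D3(BJ)/def2-SVP in the gas phase. The same saddle point also has an 11.1 kcal/mol barrier in electronic energy above the complex of the two partners at B3LYP-D3(BJ)/6-31G(d)//B3LYP-D3(BJ)/def2-SVP in the gas phase. The depth of the complex is no sharp number here: in a double-zeta basis close partners borrow each other's basis functions, and that lowers both the complex and the transition state by a few kcal/mol against the separated molecules. We turn to the two remaining levels on our list. The first of them gives a 6.2 kcal/mol barrier in electronic energy above the separated molecules at ωB97X-D/def2-SVP//B3LYP-D3(BJ)/def2-SVP in the gas phase. The second gives a 9.8 kcal/mol barrier in electronic energy above the separated molecules at ωB97X-D/def2-TZVP//B3LYP-D3(BJ)/def2-SVP in the gas phase.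

Now the other end of the step: where does the product `CC[C@]1(C)N=NC(C)=C1C=O` lie against the two reactants? Taking the entries in the same order, we start from a reaction energy in electronic energy between the separate, relaxed molecules of the two sides at B3LYP-D3(BJ)/def2-SVP in the gas phase that comes to -61.6 kcal/mol. Next comes a reaction energy in electronic energy between the separate, relaxed molecules of the two sides at B3LYP/6-31G(d)//B3LYP-D3(BJ)/def2-SVP in the gas phase that comes to -55.1 kcal/mol. Then we have a reaction energy in electronic energy between the separate, relaxed molecules of the two sides at B3LYP-D3(BJ)/6-31G(d)//B3LYP-D3(BJ)/def2-SVP in the gas phase that comes to -64.5 kcal/mol. The fourth entry shows a reaction energy in electronic energy between the separate, relaxed molecules of the two sides at ωB97X-D/def2-SVP//B3LYP-D3(BJ)/def2-SVP in the gas phase that comes to -67.5 kcal/mol. The last entry shows a reaction energy in electronic energy between the separate, relaxed molecules of the two sides at ωB97X-D/def2-TZVP//B3LYP-D3(BJ)/def2-SVP in the gas phase that comes to -62.3 kcal/mol.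

Back to the saddle point: how far does each single point lie from the barrier at the geometry's own level? Set against B3LYP-D3(BJ)/def2-SVP, B3LYP/6-31G(d)//B3LYP-D3(BJ)/def2-SVP raises the barrier, counted from the separated molecules, by 7.8 kcal/mol, both in electronic energy in the gas phase. For the next level on our list, set against B3LYP-D3(BJ)/def2-SVP, ωB97X-D/def2-SVP//B3LYP-D3(BJ)/def2-SVP raises the barrier, counted from the separated molecules, by 3.4 kcal/mol, both in electronic energy in the gas phase. And for the final one, set against B3LYP-D3(BJ)/def2-SVP, ωB97X-D/def2-TZVP//B3LYP-D3(BJ)/def2-SVP raises the barrier, counted from the separated molecules, by 6.9 kcal/mol, both in electronic energy in the gas phase.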